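I start where the forecaster started. The forecaster thought at once of a Cope rearrangement of a diene with two methylene-separated ends. I check that against the drawing before going on.

The reactant is `CC(=O)[C@@:3](C)([CH2:1][CH:6]=[CH2:5])[CH:7]=[CH2:8]`. C3 is a carbon with four carbon neighbours: a methyl group, an acetyl group, the allyl arm that begins at C1, and the vinyl arm that begins at C7. The allyl arm runs C1, C6, C5. The vinyl arm runs C7, C8. The product is `CC(=O)/[C:3](C)=[CH:7]\[CH2:8][CH2:5][CH:6]=[CH2:1]`. I compare the two drawings. C1-C3 breaks. C5-C8 forms. C6-C1 rises to a double bond. C3-C7 rises to a double bond. C5-C6 drops to a single bond. C7-C8 drops to a single bond. In the product the double bond at C3 stands next to the acetyl carbonyl. The atoms involved are C1, C6, C5, C8, C7 and C3. That is a ring of six reacting atoms at the transition state, and its shape is a chair, with the acetyl carbonyl s-cis to the developing C3-C7 double bond.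

Now the forecaster's reasoning toward a barrier. The forecaster reasoned that the carbonyl group could delocalise the radical character developing at C3. It reasoned that losing one of the four carbon neighbours at C3 should also help the bond to go. The forecaster argued that the conjugated product should make the reaction run energetically toward the product side, and that this should bring the barrier down. The forecaster thought the acetyl group would cost something within the chair. On balance the forecaster expected a barrier under that of an unsubstituted hexadiene.

Next the geometry. The forecaster reasoned that a radical-stabilising group on the bond-breaking carbon should push the structure toward a dissociative one. It expected C1-C3 to be the longer of the two partial bonds and C5-C8 the shorter. The forecaster judged that both bonds would be roughly midway in their change, so that the transition state should be central.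

That is all I can take from the structures. Now I go to the calculation, geometry before energy.

I ask about the course of the path. According to the calculation, the path runs in one stage. I move to the breaking bond. It starts with C1-C3 measuring 1.56 Å at the reactant end of the path. The optimised saddle point has C1-C3 measuring 2.14 Å at the transition state. On this bond, the forecast of 2.15 Å for C1-C3 is 0.01 Å longer than the calculated value and counts as a hit.

I turn to the forming bond. The saddle point shows C5-C8 measuring 2.21 Å. The forecast of 2.05 Å for C5-C8 is 0.16 Å shorter than the calculated value. The path then ends with C5-C8 measuring 1.55 Å at the product end of the path. Setting the two partial bonds side by side, C5-C8 at the transition state, 2.21 Å, is longer than C1-C3, 2.14 Å. The forecaster's guess that C1-C3 would be the longer of the two does not hold.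

Lengths are one view. Bond orders are the other. A convention is needed here: bond orders are Wiberg bond orders in the IAO basis and charges are IAO charges, at B3LYP-D3(BJ)/def2-SVP. The two partial bonds carry a C5-C8 bond order of 0.37 at the transition state and a C1-C3 bond order of 0.42. The four bonds of the two allyl halves come next. One half has a C6-C1 bond order of 1.42 and a C5-C6 bond order of 1.50. The other half has a C3-C7 bond order of 1.32 and a C7-C8 bond order of 1.53.

How far along is each partial bond? For the forming one, C5-C8 has covered 38% of the way to its product bond order. For the breaking one, C1-C3 has covered 56% of the way to its product bond order. As a mean, the two forming and breaking bonds have made 47% of their change in bond order on average. The same analysis yields a synchronicity of 0.81 at the transition state. As to where the saddle point lies on the path, the blind forecast that the transition state would be central holds: the transition state is central.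

Only the energies remain. I fix the convention: barriers are counted from the minimum at the reactant end of the path; unless something else is named they are given in electronic energy, in the gas phase, at ωB97M-V/def2-TZVP//B3LYP-D3(BJ)/def2-SVP. I take the balance of the step before its height. Computed between the two ends is a reaction energy in electronic energy between the minima at the two ends of the path at ωB97M-V/def2-TZVP//B3LYP-D3(BJ)/def2-SVP in the gas phase that comes to -3.0 kcal/mol. Then the height. The climb to the chair comes out as a barrier of 34.1 kcal/mol in electronic energy above the minimum at the reactant end of the path at ωB97M-V/def2-TZVP//B3LYP-D3(BJ)/def2-SVP in the gas phase. Regarding that height, the blind forecast of 28.0 kcal/mol for the barrier in electronic energy above the minimum at the reactant end of the path at ωB97M-V/def2-TZVP//B3LYP-D3(BJ)/def2-SVP in the gas phase lies 6.1 kcal/mol under the calculated value.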